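Notes to self on the azide plus enal step. What the forecaster could see: the two drawn reactants, the drawn product, the bonds that change, and the level and medium asked about. What it could not see: any number from the calculation. The whole reaction is `N#CC[N:4]=[N+:3]=[N-:6].C/[CH:9]=[CH:7]/C=O>>C[C@H:9]1[N:4](CC#N)[N:3]=[N:6][C@@H:7]1C=O`. For naming, partner A is `N#CC[N:4]=[N+:3]=[N-:6]`, which bears N3, N4 and N6, and partner B is `C/[CH:9]=[CH:7]/C=O`, which bears C7 and C9.

Reading the drawing myself. The three nitrogens N4, N3 and N6 sit in a row. N4 carries the methylene group that bears the cyano group, and N6 is the free end with the formal negative charge. In the other molecule C9 bears the methyl group and C7 bears the aldehyde group. N4-C9 forms and N6-C7 forms, so a ring closes. The product ring as drawn has five members and holds all three nitrogens plus both alkene carbons. C9-C7 drops to a single bond, and so does N4-N3. No bond on the list breaks.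

Now the forecast, shortened. The forecaster reasoned that the aldehyde group pulls electron density out of the alkene. It reasoned that N4 is the more nucleophilic end of the azide and should attack the carbon remote from the carbonyl group. The forecaster thought that negative character developing on C7 would be stabilised by conjugation with the aldehyde group. The cyano group was expected to blunt the azide's nucleophilicity and slow the addition. The methyl group on C9 should, in the forecaster's view, cost something at the N4-C9 contact, so it expected that distance to come out only somewhat under the N6-C7 distance. For the barrier, the forecaster argued that additions of azides to alkenes are sluggish, and it expected that counting from the complex would push the number up further. The forecaster pictured a ring roughly midway in its formation, so it guessed a central transition state.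

On to the calculation, geometry first. The reacting atoms form a ring of five atoms at the saddle point, with the enal s-cis, and the path runs in one stage. The optimised saddle point has N4-C9 at 2.01 Å at the transition state. On that distance, the forecast of 2.12 Å for N4-C9 is 0.11 Å longer than the calculated value and counts as a hit. The second contact stands with N6-C7 at 2.28 Å. The forecast of 2.28 Å for N6-C7 is exactly the calculated value and counts as a hit. For scale, the far end of the path has N4-C9 at 1.47 Å at the product end of the path and N6-C7 at 1.49 Å.

How far have the bonds come? A convention to fix beforehand: the bond orders are of Wiberg's kind, in the IAO basis and the charges are IAO charges, at B3LYP-D3(BJ)/def2-SVP. Among the two new contacts, the bond order of N4-C9 at the transition state, 0.41, is larger than that of N6-C7, 0.30. The old multiple bonds show a bond order of 1.37 for N4-N3 at the transition state, a bond order of 1.42 for C9-C7 and a bond order of 2.17 for N3-N6. In terms of progress, N4-C9 stands at 43% of its change in bond order, and N6-C7 stands at 30% of its change in bond order. Averaged, the two forming bonds have made 37% of their change in bond order on average. The same analysis returns a synchronicity of 0.83 at the transition state. As to where the saddle point lies on the path, the blind forecast that the transition state would be central does not hold: this is an early transition state.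

Charges, for my own reference, always in pairs. There is N4 with a charge of -0.29 e at the reactant end of the path and N4 with a charge of -0.18 e at the transition state. There is also C7 with a charge of -0.22 e at the reactant end of the path and C7 with a charge of -0.23 e at the transition state.

Energies come now. The convention for them: unless something else is named, an energy here is a free energy (low modes after Grimme, 1 M) at ωB97M-V/def2-TZVP on geometries from B3LYP-D3(BJ)/def2-SVP in the gas phase, and a barrier is counted from the complex of the two partners. What does it cost to bend each molecule into its saddle-point shape? Between the two partners, the electronic distortion energy of partner B at B3LYP-D3(BJ)/def2-SVP in the gas phase, 9.8 kcal/mol, is smaller than that of partner A, 20.6 kcal/mol. Set against these two costs, the analysis has an electronic interaction energy of -19.3 kcal/mol between the two distorted partners at the transition state at B3LYP-D3(BJ)/def2-SVP in the gas phase. The ring closure itself comes with a reaction energy of -17.0 kcal/mol in free energy (low modes after Grimme, 1 M) between the minima at the two ends of the path at ωB97M-V/def2-TZVP//B3LYP-D3(BJ)/def2-SVP in the gas phase.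

Other functionals on the same geometries, kept here for the spread. One gets a barrier of 20.8 kcal/mol in free energy (low modes after Grimme, 1 M) above the complex of the two partners at B3LYP-D3(BJ)/def2-SVP in the gas phase. Another yields a barrier of 25.7 kcal/mol in free energy (low modes after Grimme, 1 M) above the complex of the two partners at ωB97X-D/def2-TZVP//B3LYP-D3(BJ)/def2-SVP in the gas phase. The number to remember for this step is a barrier of 23.7 kcal/mol in free energy (low modes after Grimme, 1 M) above the complex of the two partners at ωB97M-V/def2-TZVP//B3LYP-D3(BJ)/def2-SVP in the gas phase. Against it, the blind forecast of 28.5 kcal/mol for the barrier in free energy (low modes after Grimme, 1 M) above the complex of the two partners at ωB97M-V/def2-TZVP//B3LYP-D3(BJ)/def2-SVP in the gas phase lies 4.8 kcal/mol over the calculated value.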